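`CCC(=O)[N-:7][N+:1](C)=[CH2:3].C1CC1[C:9]#[CH:8]>>CCC(=O)[N:7]1[N:1](C)[CH2:3][CH:8]=[C:9]1C1CC1`

`CCC(=O)[N-:7][N+:1](C)=[CH2:3].COC[C:9]#[CH:8]>>CCC(=O)[N:7]1[N:1](C)[CH2:3][CH:8]=[C:9]1COC`

The two reactions drawn here belong to one class: read from left to right, each is a 1,3-dipolar cycloaddition of an azomethine imine to an alkyne.

Same in both reactions: the azomethine imine. Its chain runs C3, N1, N7. C3 is a methylene end, double-bonded to N1; N1 carries a methyl group and the positive formal charge; N7 carries the negative formal charge and a propanoyl group. The partner in each case is a terminal alkyne, with C8 as the end that bears hydrogen and C9 as the inner carbon. Two bonds form in each reaction, C3-C8 and N7-C9, and none breaks. C3-N1 drops to a single bond, and C8-C9, triple in the alkyne, is double in the product. The one change is the group on C9, an atom that gains a bond in N7-C9. In the cyclopropyl member, C9 holds a three-membered carbon ring, attached through one ring carbon. In the methoxymethyl member, C9 holds a methylene carbon carrying a methoxy group. Each product is a neutral five-membered ring, running N7, N1, C3, C8, C9, with the propanoyl group on N7, the methyl group on N1, a hydrogen on C8, and the varied group on C9, next to N7.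

No lower barrier is named where the two lie within 1.0 kcal/mol; for either member a barrier is the height above the separated molecules; the geometries come from B3LYP-D3(BJ)/def2-SVP for both kinds of energy, the harmonic frequencies from the same level; the level and the medium stay the same throughout: B3LYP-D3(BJ)/def2-SVP, in the gas phase; for the free energies every molecule counts as an ideal gas at 1 atm and 298.15 K; from two separated molecules a barrier in free energy also counts the free motion that is lost when the two move as one at the saddle point, which the electronic energy leaves out.

For the cyclopropyl member the barrier in electronic energy is 8.2 kcal/mol, for the methoxymethyl member it is 6.4 kcal/mol: the methoxymethyl member has the lower barrier, by 1.8 kcal/mol.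

The cyclopropyl member comes to a barrier of 22.4 kcal/mol in free energy, the methoxymethyl member to one of 20.4 kcal/mol; the gap is 2.0 kcal/mol, and the lower barrier is the methoxymethyl member's.

The barriers move by +14.2 kcal/mol for the cyclopropyl member and by +14.0 kcal/mol for the methoxymethyl member between electronic energy and free energy; the methoxymethyl member's barrier less the cyclopropyl member's makes a gap of -1.8 kcal/mol before the change and of -2.0 kcal/mol after, a move of 0.2 kcal/mol.

With 99 pairs of 121 reactions of this class counted, the same change of the kind of energy moves a barrier by 13.4 kcal/mol in the median and a pair's gap by 0.6 kcal/mol, sizes without sign; eight of ten gaps move by 1.1 kcal/mol or less; among the 71 pairs with a called gap in electronic energy the order is the same in free energy for 62, the other way round for none and too close to call for 9; the count takes in this pair too.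

With a further pair of the class in view, the estimate of the gap in free energy is the gap in electronic energy, to within 1.1 kcal/mol in eight cases of ten; a barrier by itself moves by 13.4 kcal/mol in the median, at least twice as far as a gap (0.6 kcal/mol); the 1.1 kcal/mol comes from the spread of the gaps' moves and says nothing of the error of the harmonic treatment.

This pair's own move of the gap, 0.2 kcal/mol, lies within the 1.1 kcal/mol that covers eight cases of ten; and the order stands: the lower barrier is the methoxymethyl member's in electronic energy and in free energy.

How often such an estimate holds was counted on some computed cases of the class; for further cases it may hold less often.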